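A dipole meets a triple bond, and the forecaster thought of a cycloaddition at once. I keep that thought and go to the drawings.

I fix the names before anything else: partner A is `COc1ccc(/[CH:7]=[N+:8](/C)[O-:6])cc1`, which bears O6, C7 and N8, and partner B is `[CH:2]#[C:9]C`, which bears C2 and C9. The labelled reaction is `COc1ccc(/[CH:7]=[N+:8](/C)[O-:6])cc1.C[C:9]#[CH:2]>>COc1ccc([C@@H:7]2[N:8](C)[O:6][CH:2]=[C:9]2C)cc1`. I read the changes off the drawing. C7-C9 forms. O6-C2 forms. The reacting atoms close a ring of five. C9 carries the methyl group and C2 carries a hydrogen. C7 carries the methoxyphenyl ring. Nothing is cut outright in the drawing.

Now I follow the forecaster's road to a barrier. The forecaster reasoned that the methoxyphenyl group spreads out the charge of the dipole and should make it less reactive. It thought that an alkyne with only a methyl group would give no electronic push from either side. It expected the pairing of the dipole carbon with the methyl-bearing alkyne carbon to cost extra energy against the other orientation. It also expected an alkyne to react with more difficulty than an alkene would. From all this the forecaster guessed its barrier.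

Next, its geometry. The forecaster expected the bonding to be slightly uneven between the two ends. It reasoned that the carbon-oxygen bond should form readily, but it thought that the carbon-carbon bond would be the more advanced of the two. The forecaster therefore guessed a shorter carbon-carbon distance and a longer carbon-oxygen distance. It judged that both distances would lie between contact and finished bond, so it expected a central transition state.

I turn to the calculation, geometry before energy. At this level the saddle point shows C7-C9 at 2.22 Å and O6-C2 at 2.03 Å at the transition state. For scale, the finished ring has a C7-C9 distance of 1.52 Å at the product end of the path and an O6-C2 distance of 1.36 Å.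

How far along are the bonds? I need a convention here: charges are IAO charges and bond orders are Wiberg bond orders in the IAO basis, at B3LYP-D3(BJ)/def2-SVP. With that in hand, the bond order of C7-C9 at the transition state, 0.33, and that of O6-C2, 0.37, are about the same. As a measure of progress, the two forming bonds have made 34% of their change in bond order on average at the transition state. On the course of the path, along the path the bonds change in one stage.

Does charge move between the partners? The calculation gives a net charge of 0.02 e on partner A at the transition state.

Now the energy. The convention comes once: the level is ωB97M-V/def2-TZVP//B3LYP-D3(BJ)/def2-SVP in the gas phase and the energies are given in electronic energy, unless something else is named; a barrier is counted from the separated molecules. At this level the climb comes out as a barrier of 18.3 kcal/mol. The other side of the hill is a reaction energy of -43.9 kcal/mol between the separate, relaxed molecules of the two sides at ωB97M-V/def2-TZVP. How much hangs on the functional? I check, and the same saddle point gives a barrier of 13.9 kcal/mol at B3LYP-D3(BJ)/def2-SVP, 19.0 kcal/mol at B3LYP-D3(BJ)/def2-TZVP, 15.8 kcal/mol at M06-2X/def2-SVP, 12.5 kcal/mol at PBE0-D3(BJ)/def2-SVP and 18.3 kcal/mol at ωB97M-V/def2-TZVP.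

I go through the guesses one at a time. On the height: the blind forecast of 21.0 kcal/mol for the barrier in electronic energy above the separated molecules at ωB97M-V/def2-TZVP//B3LYP-D3(BJ)/def2-SVP in the gas phase came out 2.7 kcal/mol too high. On the carbon-carbon distance: the blind forecast of 2.20 Å for C7-C9 at the transition state came out 0.02 Å too short, which counts as a hit. On the carbon-oxygen distance: the forecast of 2.28 Å for O6-C2 came out 0.25 Å too long. On the place of the saddle point along the path: the blind forecast that the transition state would be central does not hold: the saddle point is early.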